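A carbonyl group and an aromatic ring flank the moving bond in each of these amides. In `C1(=O)c2c(n([c:4]([C:3](=[O:6])[NH:5][c:1]3c(ccc(c3)S(=O)(=O)N3CCCCC3)OC)c2CCCC1)C)C`, molecule A, the carbonyl carbon C3 carries O6 and a pyrrole ring through C4, while N5 carries H5 and a benzene ring through C1, with a methoxy group on the ring carbon beside C1. In `c1(CO)c(nc(s1)[C@H]([C@H]1CCCN1)N[C:7](=[O:11])[C:8](=[O:10])[NH:13][c:14]1[cH:9]cc(cc1)Cl)C`, molecule B, the carbonyl carbon C8 carries O10 and a further carbonyl carbon, C7, while N13 carries H13 and a chlorophenyl ring through C14, the chlorine standing opposite C14. The step, each time, is a turn about the carbon-nitrogen bond of an N-aryl amide. Alike at the moving part is a nitrogen holding a hydrogen and an aromatic ring; the difference lies on the carbonyl side, where the pyrrole ring of molecule A stands in the place of the neighbouring carbonyl group of molecule B. The source of both geometries and energies is a neural network potential, OrbMol v2. The atoms to follow are the groups on N5 and N13, each swinging past a carbonyl oxygen, O6 in molecule A and O10 in molecule B. Values are gas-phase electronic energy, counted from the starting form. The rotation costs a climb of 13.6 kcal/mol to the saddle point for molecule A and a 19.4 kcal/mol barrier for molecule B. A single starting conformer stands behind each barrier. Molecule A opens the account, with its pyrrole ring on C3 and its benzene ring on N5. In the starting form H5 of molecule A stands on the side of O6, and in the final form C1 does. In the starting form C3-N5 of molecule A is 1.37 Å, at the top of the barrier 1.45 Å, in the final form 1.37 Å. A turn about C1-N5 of molecule A comes with the motion, and a turn about C3-C4 of molecule A comes with the motion. Counted from the start, the final form of molecule A is 1.7 kcal/mol higher. The potential imitates ωB97M-V with def2-TZVPD. Attention now moves to C8-N13, where O11 on C7 sits just beyond the axis. C14 and H13 of molecule B trade places: C14 is on the side of O10 in the starting form, H13 in the final form. At the top of the barrier C14 and H13 of molecule B straddle the carbonyl plane and lean away from O10. The torsion angle O10-C8-N13-H13 of molecule B goes from about 180° in the starting form to 117° at the top of the barrier and to about 0° in the final form. At the top of the barrier the torsion angle O10-C8-N13-C14 of molecule B comes to -121°; it is about 0° in the starting form and about -160° in the final form. C8-N13 of molecule B reads 1.43 Å at the top of the barrier, against 1.34 Å in the starting form and 1.35 Å in the final form. C8-C7 of molecule B reads 1.55 Å at the top of the barrier, against 1.54 Å in the starting form and 1.54 Å in the final form. The total of the bond angles around N13 of molecule B moves from 360° through about 330° at the top of the barrier to 357°. The group joined through N13-C14 of molecule B turns as well, and at the top of the barrier the tilt about N13-C14, counted from flat, of molecule B comes to about 50°; it is about 5° in the starting form and about 60° in the final form. The distance H13···O11 of molecule B goes from 2.1 Å in the starting form to 2.7 Å at the top of the barrier and to 3.8 Å in the final form. Counted from the start, the final form of molecule B is 7.3 kcal/mol higher. The final form then faces a return barrier of molecule B of 12.1 kcal/mol. One way over the top was located for each molecule, and others may exist. Read against the drawings, the comparison sets an amide on a pyrrole ring beside an amide joined to a further carbonyl group. Molecule A passes over a barrier 5.8 kcal/mol lower than that of molecule B. Elsewhere, molecule A holds a piperidine ring on a sulfonyl group and a cycloheptanone ring fused to the pyrrole, while molecule B holds a pyrrolidine ring and a thiazole ring bearing methyl and hydroxymethyl groups. The molecules differ in more than the groups beside the axis.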